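Question: what does the step `CCC(=O)[C:9]1=[C:1](C(=O)OC)[C:5](=[O:10])[C:3](=[O:2])[N:6]1C>>CCC(=O)/[C:9]([C:1](C(=O)OC)=[C:5]=[O:10])=[N:6]\C.[C-:3]#[O+:2]` do to its bonds, and how high is its barrier?

Answer: C9 carries a propanoyl group and is bonded to N6, which carries a methyl group. C1, the ring neighbour of C9, carries a methyl ester group. C5 and C3 are adjacent ring carbons, and each is a carbonyl carbon: C5 bears O10, C3 bears O2, and C3 is also bonded to N6. The ring of the reactant has five atoms, four carbons and one nitrogen, and C1-C9 is its one carbon-carbon double bond. The step drawn here, read from left to right, is a loss of carbon monoxide from a pyrrole-2,3-dione to an imidoylketene.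

Two bonds break: N6-C3 and C3-C5. These are the two ring bonds at C3, so the ring opens and C3 leaves with O2 as a separate molecule. C3-O2 is drawn there as a triple bond, with a formal negative charge on C3 and a formal positive charge on O2. In the same step, N6-C9 rises to a double bond, C1-C9 drops to a single bond, and C5-C1 rises to a double bond. The larger fragment is open-chained. N6 now bears the methyl group and a double bond to C9, and C9 keeps the propanoyl group. C1 keeps the ester group, and C5 bears double bonds to C1 and O10, the ketene unit. As drawn, the propanoyl carbonyl and the ester group take no part in these changes, and no bond to hydrogen changes.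

Electronic energies in the gas phase, barriers from the reactant at its lowest located minimum; both levels on geometries from B3LYP-D3(BJ)/def2-SVP. At B3LYP-D3(BJ)/def2-SVP this step's barrier is 44.1 kcal/mol, at B3LYP-D3(BJ)/def2-TZVP 38.7 kcal/mol: a move by -5.4 kcal/mol. Over 125 steps of the class, computed alike, that change has a median of -5.1 kcal/mol; its middle eight tenths run from -5.6 kcal/mol to -4.6 kcal/mol: this step lies inside that span. A next step of this class computed alike: its barrier at B3LYP-D3(BJ)/def2-SVP plus the class's median, give or take 0.5 kcal/mol, is what to expect at B3LYP-D3(BJ)/def2-TZVP: it held in eight of ten or more of these steps. This step's own sum, 39.0 kcal/mol, misses its barrier at B3LYP-D3(BJ)/def2-TZVP by 0.3 kcal/mol: within the allowance; with nothing added the two barriers lie 5.4 kcal/mol apart; this step is one of the 125 steps counted.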